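The tert-butyl member: `CC(C)(C)[C@H:2]([CH:8]=[CH2:3])[O:5][C:7](C)=[CH2:1]>>CC(C)(C)/[CH:2]=[CH:8]\[CH2:3][CH2:1][C:7](C)=[O:5]`

The carbamoyl member: `C[C:7]([O:5][C@H:2](C(N)=O)[CH:8]=[CH2:3])=[CH2:1]>>C[C:7](=[O:5])[CH2:1][CH2:3]/[CH:8]=[CH:2]\C(N)=O`

The two reactions drawn here belong to one class: read from left to right, each is a Claisen-type [3,3]-sigmatropic rearrangement of an allyl vinyl or allyl aryl ether, sulfide or amine.

Both reactants share one open chain of six reacting atoms: C1, C7, O5, C2, C8 and C3. C1, a methylene end, is double-bonded to C7, which also bears a methyl group and is singly bonded to the ether oxygen O5. O5 links C7 to C2, and C2 carries a hydrogen and the vinyl unit of C8 and C3, with C3 as its methylene end. In both reactions C1-C3 forms and O5-C2 breaks. C7-O5 rises to a double bond, C2-C8 rises to a double bond, C1-C7 drops to a single bond and C8-C3 drops to a single bond. The one group that differs stands on C2: a tert-butyl group in the tert-butyl member, and in the carbamoyl member a carbamoyl group, bonded through its carbonyl carbon. C2 is itself a reacting atom, one end of the bond that breaks, and the group stays attached to it. Each product is a methyl ketone with O5 as its carbonyl oxygen on C7. From C7 the chain runs through the methylene carbons C1 and C3 to the double bond between C8 and C2, and the group stands at the chain's end on C2. The carbamoyl member's product is also a primary amide.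

The two barriers have the same kind of zero: the reactant at its lowest located minimum; no structure is optimised anew in the solvent model: the geometries are the gas-phase ones; the barriers are given in electronic energy, all of them at B3LYP-D3(BJ)/def2-SVP; which barrier is the lower is said only for gaps over 1.0 kcal/mol.

The tert-butyl member comes to a barrier of 32.2 kcal/mol in the gas phase, the carbamoyl member to one of 27.2 kcal/mol; the carbamoyl member's is the lower by 5.0 kcal/mol.

In a conductor-like polarizable continuum model of acetonitrile one finds a barrier of 31.2 kcal/mol for the tert-butyl member and of 27.7 kcal/mol for the carbamoyl member, a gap of 3.5 kcal/mol with the carbamoyl member as the lower.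

From the gas phase to the conductor-like model of acetonitrile the tert-butyl member's barrier moves by -1.0 kcal/mol and the carbamoyl member's by +0.5 kcal/mol: the gap (the carbamoyl member's barrier less the tert-butyl member's) goes from -5.0 kcal/mol to -3.5 kcal/mol and so moves by 1.5 kcal/mol.

Across 1,479 counted pairs of 1,517 reactions in this class, a barrier's move has a median size of 1.3 kcal/mol, a gap's move one of 0.4 kcal/mol, and eight of ten gaps move by no more than 1.0 kcal/mol; among the 855 pairs with a called gap in the gas phase the order is the same in the conductor-like model of acetonitrile for 730, the other way round for 1 and too close to call for 124; the count takes in this pair too.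

As for a further pair of this class, the gap in the conductor-like model of acetonitrile is usually found within 1.0 kcal/mol of the gap in the gas phase; against a gap's 0.4 kcal/mol, a barrier's own median move is 1.3 kcal/mol: twice as much or more; the 1.0 kcal/mol comes from the spread of the gaps' moves and says nothing of the error of the continuum model.

This pair's own move of the gap, 1.5 kcal/mol, lies beyond the 1.0 kcal/mol that covers eight cases of ten; and the order stands: the lower barrier is the carbamoyl member's in the gas phase and in the conductor-like model of acetonitrile.

How often such an estimate holds was counted on some computed cases of the class; for further cases it may hold less often.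

Each member's transition state is a boat; the chair paths are not compared here.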